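In `C1CC1[NH2+:9][BH3-:8].C/[N:2]=[CH:5]/c1ccco1>>C1CC1[NH:9][BH2:8].C[NH:2][CH2:5]c1ccco1`, H9-N2 and H8-C5 have to be made, and H9-N9 and B8-H8 have to be broken. The step drawn here, read from left to right, is a transfer of two hydrogens from an amine borane to an imine. The amine borane `[BH3-:8][NH2+:9]C1CC1` carries a formal positive charge on N9 and a formal negative charge on B8. N9 bears the cyclopropyl group, H9, a second hydrogen and B8; B8 bears H8 and two further hydrogens. The imine `C/[N:2]=[CH:5]/c1ccco1` has a double bond between N2 and C5: N2 bears a methyl group, and C5 bears one hydrogen and a furan ring, joined through the ring carbon next to the oxygen. C5-N2 drops to a single bond. In `C[NH:2][CH2:5]c1ccco1`, N2 now bears the former H9 and C5 bears the former H8 as its second hydrogen; `[BH2:8][NH:9]C1CC1` has neither formal charge, with one hydrogen on N9 and two on B8. Electronic energies in the gas phase, barriers from the separated molecules; both levels on geometries from B3LYP-D3(BJ)/def2-SVP. At B3LYP-D3(BJ)/def2-SVP this step's barrier is 8.6 kcal/mol, at ωB97M-V/def2-TZVP 16.6 kcal/mol: a move by +8.0 kcal/mol. In its class 122 steps are computed alike, median move +7.8 kcal/mol; eight of ten of those steps lie between +6.9 kcal/mol and +8.8 kcal/mol: this step lies inside that span. On a next step computed alike the B3LYP-D3(BJ)/def2-SVP barrier and the class's median together estimate the barrier that ωB97M-V/def2-TZVP would give, allowance 1.0 kcal/mol: for eight of ten or more of the counted steps the allowance was enough. By themselves this step's two barriers differ by 8.0 kcal/mol; with the median added the sum reads 16.4 kcal/mol and misses by 0.2 kcal/mol: within the allowance. None of the 122 steps counted is this step.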